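`C[C@H]1COCC[C@@H]1Nc1n[c:8](C)[c:11]([N+:4]([O-])=[O:7])[c:3](-[n:1]2[cH:5]cn[c:10]2[CH3:6])[n:9]1`

I start with the rings. A pyrimidine ring sits in the middle. An imidazole ring hangs from it by its nitrogen N1, bonded straight to C3. From another carbon of the pyrimidine, an amino link leads to a saturated ring that holds an oxygen and carries a methyl group. C8 carries a methyl group of its own, and N4 is the nitrogen of the nitro group. Here is the drawing.

`C[C@H]1COCC[C@@H]1Nc1n[c:8](C)[c:11]([N+:4]([O-])=[O:7])[c:3](-[n:1]2[cH:5]cn[c:10]2[CH3:6])[n:9]1`

The moving part is the N1-C3 bond. The motion is a rotation about the bond between two aromatic rings, by way of the flat form. Around N1-C3, C5 bears a hydrogen, C10 bears a methyl group, N9 is bare and C11 bears a nitro group. Going through the plane brings C10 past N9 and C5 past C11. Only this passage was computed, not the one that brings C10 past C11.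

Before any calculation, I thought the two flanks of that bond looked very unequal. I reasoned that this passage took the kinder of the two possible routes, with the methyl on C10 pointing at N9 and away from the nitro group. I still judged that contact tight, with methyl hydrogens pressing on N9 and bond angles forced open, though I took a weak attraction between N9 and those polarised hydrogens to offset part of the cost. On the other side, I saw the nitro group already squeezed between the methyl on C8 and the imidazole, and I supposed it sat well turned out of its ring. I pictured it swinging further at the top, leaving the hydrogen on C5 pointing at its nitrogen with oxygens above and below, at trifling cost, while that acidic hydrogen enjoyed some contact with the oxygens. I gave the sharing of electrons across N1-C3 only a weak reward for lining the rings up, too weak to stop them turning apart. I settled on a start well turned away, some splaying of bond angles at the top, and a moderate barrier.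

I turn to the calculation and take it in order. Read each energy as a gas-phase electronic energy and each barrier as the height above the first minimum. The numbers come from OrbMol v2, a neural network potential that learned from ωB97M-V/def2-TZVPD calculations; only one starting conformer was followed. The two minima lie 0.0 kcal/mol apart, too little to call one the lower. The passage crosses a saddle point 4.0 kcal/mol above the start. The twist about N1-C3 goes from about 40° at the outset to 2° at the top and to about 40° at the finish. The torsion angle C10-N1-C3-C11 is -177° at the top. N1-C3 stays at 1.40 Å throughout. What happens at the methyl group as it goes by N9? The nearest approach on that side is H6···N9 at 2.60 Å. And the nitro group? The motion takes a turn about C11-N4 with it. H5···N4 closes to 2.25 Å at the top. I hold my forecast against all this and set down the verdicts. The forecast of 7.0 kcal/mol for the barrier was 3.0 kcal/mol too high. The forecast of 60° for the twist at the start was about 20° too wide.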